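`CC(=O)[C:9]#[N+:6][N-:8]C.C[CH:4]=[O:3]`

Five reacting atoms, C9, N6, N8, C4 and O3, make up the ring in which the bonds change at the saddle point. The reaction as drawn is `CC(=O)[C:9]#[N+:6][N-:8]C.C[CH:4]=[O:3]>>CC(=O)[C:9]1=[N:6][N:8](C)[C@@H:4](C)[O:3]1`. The step drawn here, read from left to right, is a 1,3-dipolar cycloaddition of a nitrile imine to a carbonyl group.

What are the two molecules that enter? One is `C[N-:8][N+:6]#[C:9]C(C)=O`, the nitrile imine, whose reacting chain runs from C9 through N6 to N8. N6 is joined to C9 by a triple bond and to N8 by a single bond. As drawn, N6 carries a positive formal charge and N8 a negative one. The other molecule is `C[CH:4]=[O:3]`, acetaldehyde, and its carbonyl group is the double bond between C4 and O3.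

Which new bonds join the two molecules? Two bonds form, one at each end of the chain. C9 meets O3, and the new bond is C9-O3. N8 meets C4, and the new bond is N8-C4. Both atoms of the carbonyl group are used, one for each end of the chain.

What becomes of the bonds already there? C9-N6 drops to a double bond. O3-C4 drops to a single bond. N8-N6 is drawn as a single bond on both sides of the reaction. Nothing is drawn as breaking: the two molecules lose no atom, and all of their atoms stay in the product.

What does the product look like? It is `CC(=O)[C:9]1=[N:6][N:8](C)[C@@H:4](C)[O:3]1`, a five-membered ring with no formal charges. Going round it, C9 is joined by a double bond to N6, N6 to N8, N8 to C4, C4 to O3, and O3 back to C9. C4 is a stereocentre in the product as drawn.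

Which groups stand at the reacting atoms? C9 bears an acetyl group, whose own carbonyl carbon is bonded directly to C9; this group appears unchanged in the product. N8 bears a methyl group. C4 bears a methyl group and a hydrogen. N6 and O3 bear no group at all.

How far a bond has come means the share that it has made of its change in Wiberg bond order between the path's two ends; energies are electronic, at B3LYP-D3(BJ)/def2-SVP, in the gas phase, counted from the complex of the two partners. 9.3 kcal/mol is the barrier, -41.0 kcal/mol the reaction energy. The saddle point in numbers: C9-O3 2.11 Å (bond order 0.22) and N8-C4 2.16 Å (bond order 0.29).

The 62 steps of its class, computed alike, have a median of 26% for how far the two forming bonds have come at the saddle point, and eight of ten lie between 25% and 29%; here it is 26% on the mean: this step lies at that median. Halved at the median of their reaction energies, -43.1 kcal/mol, these steps show a median of 26% at the saddle points of the more downhill half and of 27% in the other half: within a point of each other: in this class the two halves do not part; this step is of the less downhill half. Beside two other classes computed alike, from the most downhill on, each with its median reaction energy and the median of how far the bonds have come at its saddle points: this step's class, 62 steps: -43.1 kcal/mol, 26%; a Diels-Alder reaction of a 2-pyrone with an alkyne, 234 steps: -32.0 kcal/mol, 33%; an electrocyclic ring opening of a cyclobutene, 210 steps: -9.5 kcal/mol, 45%. A next step of this step's class has 3 points to allow for around the class's median: eight of ten or more of its steps keep within that.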